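`COC(=O)[C:5](=[CH2:9])[CH2:6][O:7][S@:1](=O)c1ccccc1`

A: What stays the same in both reactions is the frame: a phenyl group on S1, S1 bound to O7, O7 to C6, C6 to C5, and C5 double-bonded to C9. S1 also carries a further oxygen. The methoxycarbonyl member runs `COC(=O)[C:5](=[CH2:9])[CH2:6][O:7][S@:1](=O)c1ccccc1>>COC(=O)[C:5]([CH2:9][S:1](=O)(c1ccccc1)=[O:7])=[CH2:6]`.

B: So C9-S1 forms and C6-O7 breaks?

A: Yes, in the same step, and as drawn C5-C6 and S1-O7 rise to double bonds while C9-C5 drops to a single bond. The reacting atoms form a ring of five atoms at the transition state, in both reactions.

B: And what is changed?

A: One group, the one on C5: methoxycarbonyl there, cyanomethyl in `C=C(CC#N)CO[S@](=O)c1ccccc1`.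

B: Where does that put it relative to the reacting atoms?

A: C5 belongs to neither C9-S1 nor C6-O7, yet it is bonded to both C9 and C6. The group sits next to an atom of each of those two bonds.

B: Then the questions are open. How high is the barrier in each member? What happens at the transition state of each, bond by bond?

A: Take the barrier. Energies are given in electronic energy at ωB97M-V/def2-TZVP//B3LYP-D3(BJ)/def2-SVP in the gas phase and a barrier is counted from the reactant at its lowest located minimum, unless something else is named. In the calculation, going from the cyanomethyl member to the methoxycarbonyl member lowers the barrier in electronic energy above the reactant at its lowest located minimum at ωB97M-V/def2-TZVP//B3LYP-D3(BJ)/def2-SVP in the gas phase by 4.8 kcal/mol, from 37.8 kcal/mol to 33.0 kcal/mol.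

B: Now the two transition states, side by side. What do the bonds and the end atoms show?

A: Charges are IAO charges and bond orders are Wiberg bond orders in the IAO basis, at B3LYP-D3(BJ)/def2-SVP. The two members are about the same in the mean share of their change in bond order that the two forming and breaking bonds have made, the charge on C9 and the charge on O7, all at the transition state.

B: Take C6-O7 and C9-S1 in the cyanomethyl member. Which has come further?

A: C6-O7 is further along than C9-S1 at the transition state of the cyanomethyl member.

B: How evenly do the bonds change in each member?

A: The calculation finds that the synchronicity at the transition state of the methoxycarbonyl member, 0.90, is larger than that at the transition state of the cyanomethyl member, 0.73.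

B: And where does the saddle point stand on the path?

A: The transition state is central in both members.

B: C6 is the carbon that parts from O7, and it stands next to C5. What charge sits on it?

A: The charge on C6 at the transition state of the methoxycarbonyl member, -0.09 e, is more positive than that at the transition state of the cyanomethyl member, -0.12 e. On S1, the two transition states carry 1.48 e on S1 at the transition state of the methoxycarbonyl member and 1.46 e on S1 at the transition state of the cyanomethyl member.

B: Where does the step end?

A: The reaction energy in electronic energy between the reactant and the product, each at its lowest located minimum at ωB97M-V/def2-TZVP//B3LYP-D3(BJ)/def2-SVP in the gas phase for the cyanomethyl member, -12.5 kcal/mol, and that for the methoxycarbonyl member, -12.7 kcal/mol, are about the same.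

B: And the barriers, with the energies taken at the level of the geometry?

A: The barrier in electronic energy above the reactant at its lowest located minimum at B3LYP-D3(BJ)/def2-SVP in the gas phase for the methoxycarbonyl member, 34.0 kcal/mol, is lower than that for the cyanomethyl member, 37.4 kcal/mol.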